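`CC(=O)[N-:8]/[N+:7](C)=[N:3]/C.FC(F)[C:9]#[CH:6]`

An acetyl group sits on N8 and methyl groups sit on N7 and N3 in the first molecule of `CC(=O)[N-:8]/[N+:7](C)=[N:3]/C.FC(F)[C:9]#[CH:6]>>CC(=O)[N:8]1[N:7](C)[N:3](C)[CH:6]=[C:9]1C(F)F`. N8 carries the formal negative charge and N7 the formal positive charge. In the alkyne, C9 bears the difluoromethyl group and C6 bears a hydrogen. N3-C6 and N8-C9 are the new bonds. N3-N7 drops to a single bond, and C6-C9 is drawn triple on the left and double on the right. The product as drawn holds a five-membered ring.

The step drawn here, read from left to right, is a 1,3-dipolar cycloaddition of an azimine to an alkyne.

How high should the climb be, and how much energy should the step release? The forecaster reasoned that the acetyl group would stabilise the dipole and raise the barrier. It reasoned that the difluoromethyl group would lower the empty orbital of the alkyne and bring the barrier back down. The forecaster expected an early and loosely bound transition state at the terminal alkyne. For the energy of the step, the new carbon-nitrogen bonds were expected to outweigh the lost pi bonding. The forecaster argued that the two nitrogen-nitrogen single bonds of the ring and the lost acyl conjugation would trim that gain.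

So what does the first count say? Energies are given in electronic energy at ωB97M-V/def2-TZVP//B3LYP-D3(BJ)/def2-SVP in the gas phase, unless something else is named, and a barrier is counted from the separated molecules. The calculation arrives at a barrier of 12.2 kcal/mol in electronic energy above the separated molecules at ωB97M-V/def2-TZVP//B3LYP-D3(BJ)/def2-SVP in the gas phase. The blind forecast of 18.0 kcal/mol for the barrier in electronic energy above the separated molecules at ωB97M-V/def2-TZVP//B3LYP-D3(BJ)/def2-SVP in the gas phase lies 5.8 kcal/mol over the calculated value.

Is that the only way to count? A second count arrives at a barrier of 20.1 kcal/mol in electronic energy above the complex of the two partners at ωB97M-V/def2-TZVP//B3LYP-D3(BJ)/def2-SVP in the gas phase. The distance between the two zeros has a figure of its own. Counted from the complex of the two partners the barrier in electronic energy at B3LYP-D3(BJ)/def2-SVP in the gas phase is 10.7 kcal/mol higher than counted from the separated molecules. Keep basis-set superposition in mind: with a double-zeta basis, partners that sit close use each other's basis functions, so the complex and the saddle point both come out a few kcal/mol too low relative to the separated molecules.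

What remains if the geometries stay as they are and the method of the energy changes?

With the saddle point and the minima on both sides kept as optimised at B3LYP-D3(BJ)/def2-SVP, the barrier in electronic energy above the separated molecules in the gas phase comes to 4.6 kcal/mol at B3LYP-D3(BJ)/def2-SVP, 10.2 kcal/mol at M06-2X/6-311+G(d,p), 9.0 kcal/mol at PBE0-D3(BJ)/def2-TZVP and 12.2 kcal/mol at ωB97M-V/def2-TZVP. Next comes the shift of each of two levels. Set against B3LYP-D3(BJ)/def2-SVP, M06-2X/6-311+G(d,p)//B3LYP-D3(BJ)/def2-SVP raises the barrier, counted from the separated molecules, by 5.6 kcal/mol, both in electronic energy in the gas phase. Likewise, set against B3LYP-D3(BJ)/def2-SVP, PBE0-D3(BJ)/def2-TZVP//B3LYP-D3(BJ)/def2-SVP raises the barrier, counted from the separated molecules, by 4.4 kcal/mol, both in electronic energy in the gas phase.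

Where does the step lead?

The path ends with a -55.3 kcal/mol reaction energy in electronic energy between the minima at the two ends of the path at ωB97M-V/def2-TZVP//B3LYP-D3(BJ)/def2-SVP in the gas phase. The same path shows a -55.6 kcal/mol reaction energy in electronic energy between the minima at the two ends of the path at B3LYP-D3(BJ)/def2-SVP in the gas phase. The separate molecules give a -69.7 kcal/mol reaction energy in electronic energy between the separate, relaxed molecules of the two sides at ωB97M-V/def2-TZVP//B3LYP-D3(BJ)/def2-SVP in the gas phase. The blind forecast of -38.0 kcal/mol for the reaction energy in electronic energy between the separate, relaxed molecules of the two sides at ωB97M-V/def2-TZVP//B3LYP-D3(BJ)/def2-SVP in the gas phase lies 31.7 kcal/mol over the calculated value.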